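`O=C[C@H]1[C@H](c2ccccc2)[C@@H:8]2[CH:5]=[CH:9][C@H:4]1[C:2](=O)[O:1]2`

Start with two bonds, C4-C2 and C8-O1, and look for them on both sides of this reaction: `O=C[C@H]1[C@H](c2ccccc2)[C@@H:8]2[CH:5]=[CH:9][C@H:4]1[C:2](=O)[O:1]2>>O=[C:2]=[O:1].O=C[C@H]1[C@H](c2ccccc2)[CH:8]=[CH:5][CH:9]=[CH:4]1`. As drawn, from left to right, this step is a retro-Diels-Alder loss of carbon dioxide from the bicyclic adduct of a 2-pyrone and an alkene.

What do you have on the left? You have one molecule, a bicycle with C4 and C8 as its bridgeheads. Three bridges of two atoms each run between those bridgeheads. The first is the alkene unit, with C5 bonded to C8, C9 bonded to C4, and a double bond between C5 and C9. The second is the lactone unit: C2 is bonded to C4, carries a carbonyl oxygen, and is joined by a single bond to O1, which is bonded to C8. The third is a pair of unlabelled ring carbons.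

And on the right? You now have two molecules. One is carbon dioxide, made up of C2, O1 and the carbonyl oxygen of the lactone. The other is a cyclohexadiene. Its ring has six carbons, and the two unlabelled carbons are among them.

Which bonds are gone? C4-C2 breaks, and C8-O1 breaks. Which bonds are new? Look closely here: no pair of atoms that stood apart on the left is joined on the right. The new bonds are second bonds between atoms that were already neighbours. O1-C2 rises to a double bond. C4-C9 rises to a double bond, and C5-C8 does too. Meanwhile, C9-C5 drops to a single bond.

What sits at the two carbons that lose their bonds? C8 bears one hydrogen and is bonded to the ring carbon with the phenyl group. C4 bears one hydrogen and is bonded to the ring carbon with the aldehyde group.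

The geometries come from B3LYP-D3(BJ)/def2-SVP and stay the same at both levels; the comparison is of electronic energies in the gas phase; by reaction energy is meant the difference between the separate, relaxed molecules of the two sides. This step's reaction energy reads -4.3 kcal/mol at B3LYP-D3(BJ)/def2-SVP and -3.0 kcal/mol at ωB97M-V/def2-TZVP; the shift is +1.3 kcal/mol. Over 384 counted steps of this class, the median shift is +1.5 kcal/mol, with eight of ten between +0.7 kcal/mol and +2.7 kcal/mol; this step is among those counted and lies inside that span. As to a further step of the class, add 1.5 kcal/mol to its reaction energy at B3LYP-D3(BJ)/def2-SVP to estimate the one at ωB97M-V/def2-TZVP, with a margin of 1.2 kcal/mol, that span's farthest reach from its median; what the margin covers is the shift's spread among the counted steps, not the error of either level. This step by the rule: -4.3 kcal/mol plus 1.5 kcal/mol comes to -2.8 kcal/mol; at ωB97M-V/def2-TZVP the calculation gives -3.0 kcal/mol, 0.2 kcal/mol away, inside the margin.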